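Look at this step with me: `C=[C:9](C/[CH:5]=[N:6]/C)[CH2:4][NH2:8]>>[NH:8]=[CH2:4].C=[C:9]1C[CH:5]1[NH:6]C`. What sits on the reacting atoms? C5 is an imine carbon with one hydrogen and a double bond to N6, and N6 bears a methyl group. C9 is an alkene carbon with a terminal methylene group. C4 is a methylene carbon on C9, and it carries the amino group with N8. In this step, as in every member of its class, a carbon-carbon bond forms, a hydrogen-nitrogen bond forms, a carbon-carbon bond breaks, a hydrogen-nitrogen bond breaks, a carbon-nitrogen single bond becomes a double bond and a carbon-nitrogen double bond becomes a single bond; the members are steps that start from one molecule, all from two public data sets and recomputed here. Of a structure only the changing bonds, and which of them have an atom in common, decide on membership; 10 non-hydrogen atoms is the largest member's size.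

What links the two reacting ends of the molecule? One unlabelled methylene carbon lies between C9 and C5, and C4 stands directly on C9. Where does H8 start, and where does it end up? It starts on the amino nitrogen: N8-H8 breaks and N6-H8 forms. What happens on the carbon skeleton in the same step? C4-C9 breaks and C9-C5 forms. C4-N8 rises to a double bond, and C5-N6 drops to a single bond. At the saddle point, C4, N8, H8, N6, C5 and C9 form a ring of six atoms.

What do you have at the end? Two molecules. One is `[CH2:4]=[NH:8]`, an imine in which C4 bears two hydrogens and N8 bears one. The other is `C=[C:9]1C[CH:5]1[NH:6]C`, with a new three-membered ring of C9, C5 and the unlabelled carbon. In it, C9 bears the terminal methylene group, C5 bears N6, and N6 bears the former H8 and the methyl group.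

In this class one molecule passes through the saddle point; its barriers here are measured from the minimum at the reactant end of the path, at B3LYP-D3(BJ)/def2-SVP, on that level's own geometries and harmonic frequencies, the gas ideal at 1 atm, 298.15 K. A Gibbs free energy of activation adds to the electronic barrier the changes in zero-point energy, thermal enthalpy and, times minus the temperature, entropy. A correction of -1.9 kcal/mol leads from this step's barrier of 76.0 kcal/mol in electronic energy to 74.1 kcal/mol in free energy. Four in five of 39 counted steps of the class show a correction from -4.5 kcal/mol to -2.0 kcal/mol, median -3.1 kcal/mol; this step's correction lies over that range. Taking 3.1 kcal/mol off the electronic barrier of each of these steps gave the one in free energy to within 1.4 kcal/mol in at least four cases in five: the margin to keep. Tried on this step: 76.0 kcal/mol with 3.1 kcal/mol taken off comes to 72.9 kcal/mol; the calculation gives 74.1 kcal/mol: 1.2 kcal/mol off, inside the margin; the margin is the greater distance from the median to an end of the range, so a step past the end nearer the median may still fall inside it. This step's electronic barrier is better taken from ωB97M-V/def2-TZVP, which on the same geometries gives 84.6 kcal/mol.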